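Which groups sit on the reacting atoms? In `CCC[C:2]#[N+:8][S-:7]`, a nitrile sulfide, an unbranched propyl chain stands on C2. C2 is triple-bonded to N8, and S7 closes the chain of three atoms, with a formal plus charge on N8 and a formal minus charge on S7. In `[CH2:4]=[CH:6]COC`, a terminal alkene, C4 is a bare methylene end with two hydrogens. C6 carries one hydrogen and a methoxymethyl group, whose oxygen stands one carbon away from C6.

Which bonds does the drawing ask for? The whole step reads `CCC[C:2]#[N+:8][S-:7].COC[CH:6]=[CH2:4]>>CCC[C:2]1=[N:8][S:7][CH2:4][C@@H:6]1COC`. The two ends of the three-atom unit, C2 and S7, meet the two ends of the alkene, C6 and C4. C2-C6 forms and S7-C4 forms, in the same step. C2-N8, drawn triple on the left, is drawn double on the right, and C6-C4 drops to a single bond.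

Which end meets which? The drawn product settles this: the carbon with the propyl chain is joined to the carbon with the methoxymethyl group, and sulfur is joined to the methylene end.

What does the product look like? `CCC[C:2]1=[N:8][S:7][CH2:4][C@@H:6]1COC` is a five-membered ring of C2, N8, S7, C4 and C6. It is neutral, with the formal charges gone from N8 and S7. C6 is a stereocentre, drawn as one of its two mirror forms.

What stays untouched? The propyl chain and the methoxymethyl group carry no changing bond, and N8 and S7 stay joined from one side of the arrow to the other.

How high is the barrier of this step?

Energies are electronic, at B3LYP-D3(BJ)/def2-SVP; the barrier is counted from the complex of the two partners; each number in a solvent rests on single points at the gas-phase geometries and is set against the gas phase; 0.5 kcal/mol or less counts as about the same. The calculation finds a barrier of 13.9 kcal/mol in the gas phase. Acetonitrile raises the barrier by 1.2 kcal/mol in the conductor-like model and raises it by 1.0 kcal/mol in SMD. Toluene raises the barrier by 0.6 kcal/mol in the conductor-like model and raises it by 0.5 kcal/mol in SMD: the second counts as about the same as in the gas phase. Acetonitrile leaves the barrier 0.6 kcal/mol above where toluene leaves it, both in the conductor-like model.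

What of the five atoms that carry the changing bonds?

By charge is meant the IAO charge. The labelled atoms are C2, N8 and S7 of `CCC[C:2]#[N+:8][S-:7]` and C4 and C6 of `[CH2:4]=[CH:6]COC`, and the bonds that change at them are C2-C6 and S7-C4, which form, C2-N8, which goes from triple to double, and C6-C4, which drops to a single bond. At the transition state the labelled atoms bear about as much charge, signs aside, as at the reactant end of the path. Take 100 steps computed alike whose labelled atoms bear about as much charge, signs aside, at the transition state: acetonitrile in the conductor-like model lowers the barrier in 46 of them, leaves it about the same in 36 and raises it in 18; this step is among the 18 with the higher barrier; in SMD acetonitrile raises this step's barrier.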